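A hydroxyl group on one carbon and an aldehyde group on the carbon next to it are what the eye picks out in `C[CH:7]([OH:9])[CH:2](C)[CH:4]=O>>C/[CH:7]=[CH:2]/C.O=[CH:4][OH:9]`. In this step, as in every member of its class, a carbon-oxygen bond forms, a carbon-carbon bond breaks, a carbon-oxygen bond breaks and a carbon-carbon single bond becomes a double bond; the members are steps that start from one molecule, all from two public data sets and recomputed here. In the steps of one class the same bonds change and the same ones share an atom; the members have at most 10 non-hydrogen atoms.

The reactant is a chain of four carbons: a methyl carbon, C7, C2 and the aldehyde carbon C4. C7 carries the hydroxyl oxygen O9, the chain's methyl group and one hydrogen. C2 carries a second methyl group and one hydrogen, and C4 carries its doubly bonded oxygen and one hydrogen. The hydroxyl group changes carbons: the C7-O9 bond breaks and a new C4-O9 bond forms, with O9 still bearing its hydrogen. The C2-C4 bond breaks too, and the aldehyde carbon leaves the chain. C7-C2 rises to a double bond. C2, C4, O9 and C7 are the reacting atoms, and at the saddle point they form a ring of four atoms. One molecule gives two: `C/[CH:7]=[CH:2]/C`, an alkene with C7 and C2 each bearing one methyl group and one hydrogen, the methyl groups drawn trans across the new double bond, and `O=[CH:4][OH:9]`, formic acid, where C4 now bears O9 as a hydroxyl group beside its doubly bonded oxygen and its hydrogen.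

Gas phase, electronic energies, barriers from the minimum at the reactant end of the path; the geometries come from B3LYP-D3(BJ)/def2-SVP. Between B3LYP-D3(BJ)/def2-SVP and ωB97M-V/def2-TZVP this step's barrier moves by +3.5 kcal/mol: from 54.7 kcal/mol to 58.2 kcal/mol. That move has a median of +3.6 kcal/mol in its class (343 steps computed alike) and runs from +0.9 kcal/mol to +6.6 kcal/mol in eight of ten: this step lies inside that span. For a next step of this class computed alike, add the class's median to its barrier at B3LYP-D3(BJ)/def2-SVP and allow 3.0 kcal/mol either way for the barrier at ωB97M-V/def2-TZVP: the sum lay that near in eight of ten or more of the steps counted. With nothing added this step's barriers at B3LYP-D3(BJ)/def2-SVP and at ωB97M-V/def2-TZVP lie 3.5 kcal/mol apart; with the median added the sum reads 58.3 kcal/mol and misses by 0.1 kcal/mol: within the allowance. This step is itself among the 343 steps counted.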